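The forecaster thought first of a four-centre addition, with a sigma bond of one reactant adding to the triple bond of the other. The reactants are `C[C:7]#[C:3]C` and `[H]/N=[C:6](/C)[N:8](C)N`, and the product is the single molecule `[H]/N=[C:6](C)\[C:3](C)=[C:7](\C)[N:8](C)N`.

What changes between these drawings? C6-C3 forms, N8-C7 forms, and N8-C6 breaks. In the reactant C7 and C3 share a triple bond, and each carries one methyl group. In the product they share a double bond. C6 carries a methyl group and the imino nitrogen on both sides. N8 carries a methyl group and an amino group on both sides. At the transition state the reacting atoms form a ring of four atoms.

How high did the forecaster expect the barrier to be? The forecaster reasoned that such an addition of a sigma bond to a pi bond has no favourable orbital match, so that the barrier should be high. It reasoned that the bond between C6 and N8 has some double-bond character from amidine delocalisation, and that giving this up would add to the cost. The methyl groups on the alkyne were expected to hinder the approach somewhat. The forecaster judged the influence of all the groups to be modest.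

What did it expect for the lengths? The forecaster reasoned that the new bonds would have to develop before the delocalised bond between N8 and C6 is released, so that this bond should be stretched but not gone. The forming bond from N8 to C7 was expected to be the longer of the two, since the forecaster pictured C7 as a carbon that keeps much of its alkyne character.

Where did it expect the transition state to sit? The forecaster pictured the breaking bond as about half broken and the two forming bonds as about half formed, so that the transition state should be central.

The RGD1 data set reports no path followed from this saddle point at a DFT level; it assigned the saddle point to this reaction with a trained classifier. The saddle point and the energies are the set's: electronic energies at B3LYP-D3/TZVP in the gas phase, each side as the set optimised it, each molecule on its own. Ours, at B3LYP-D3(BJ)/def2-SVP on the set's geometries, are the bond orders (Wiberg, IAO basis) and the IAO charges.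

How long are the changing bonds in the ring of four? For the bond that forms at nitrogen, the optimised saddle point has an N8-C7 distance of 1.95 Å at the transition state. On this distance, the forecast of 2.10 Å for N8-C7 came out 0.15 Å too long, which counts as a hit.

What of the bond that breaks? The same structure shows an N8-C6 distance of 1.59 Å. The forecast of 1.95 Å for N8-C6 came out 0.36 Å too long. The third side of the ring that changes as drawn is the new carbon-carbon bond, with a C6-C3 distance of 1.90 Å.

What do the bond orders say of the two forming bonds? Here the bond order of C6-C3 at the transition state, 0.46, and that of N8-C7, 0.42, are about the same. The breaking bond keeps an N8-C6 bond order of 0.78 at the transition state, and the alkyne bond has a C7-C3 bond order of 2.14.

How far has each bond come, as a share of its whole change? C6-C3 has made 46% of its change in bond order, and N8-C7 has made 39% of its change in bond order. For the breaking bond, N8-C6 has made 31% of its change in bond order. Over the set, the three forming and breaking bonds have made 38% of their change in bond order on average. As to where that places the saddle point, the blind forecast that the transition state would be central does not hold: the saddle point is early.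

What does the reaction cost and what does it return? The two sides differ by a reaction energy that comes to -17.2 kcal/mol. For the way back the data set has a reverse barrier above the product that comes to 77.6 kcal/mol. In the forward direction the calculation finds a 60.4 kcal/mol barrier above the separate reactants. Against this value, the blind forecast of 42.0 kcal/mol for the barrier came out 18.4 kcal/mol too low.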